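In `CC[C:9](=O)[O:7]/[C:2](C)=[N:5]/c1cccc([N+](=O)[O-])c1>>CC[C:9](=O)[N:5](c1cccc([N+](=O)[O-])c1)[C:2](C)=[O:7]`, C9 carries an ethyl group and a carbonyl oxygen, and O7 links it to C2. C2 carries a methyl group and a double bond to N5, and N5 bears a phenyl ring with a nitro group in the meta position. The new bond N5-C9 forms and O7-C9 breaks, while C2-O7 rises to a double bond and C2-N5 drops to a single bond. The product has the propanoyl and acetyl groups on the same nitrogen. The step drawn here, read from left to right, is a Mumm rearrangement.

The forecaster pictured N5 attacking C9 through a cyclic arrangement of N5, C2, O7 and C9. Poor angles at C9 should make that attack costly. With no proton shuttle or polar medium, the developing charge separation should stay unstabilised. The meta nitro group should lower the nucleophilicity of N5 and push the barrier up. The forecaster argued that a weak carbon-oxygen single bond would be traded for a strong carbon-nitrogen bond. A carbon-nitrogen double bond would likewise give way to a carbon-oxygen double bond. Amide stabilisation on both acyl groups should add to that exchange. The forecaster concluded that the step would run clearly downhill.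

For the energies that follow, unless something else is named, an energy here is an electronic energy at ωB97M-V/def2-TZVP on geometries from B3LYP-D3(BJ)/def2-SVP in the gas phase and a barrier is counted from the reactant at its lowest located minimum. The calculation finds a barrier that comes to 19.1 kcal/mol in electronic energy above the reactant at its lowest located minimum at ωB97M-V/def2-TZVP//B3LYP-D3(BJ)/def2-SVP in the gas phase. The blind forecast of 31.0 kcal/mol for the barrier in electronic energy above the reactant at its lowest located minimum at ωB97M-V/def2-TZVP//B3LYP-D3(BJ)/def2-SVP in the gas phase came out 11.9 kcal/mol too high.

With zero-point energy included, the saddle point stands at a barrier that comes to 18.8 kcal/mol in electronic energy with zero-point energy above the reactant at its lowest located minimum at ωB97M-V/def2-TZVP//B3LYP-D3(BJ)/def2-SVP in the gas phase. The next kind of energy is enthalpy, with a barrier that comes to 18.3 kcal/mol in enthalpy above the reactant at its lowest located minimum at ωB97M-V/def2-TZVP//B3LYP-D3(BJ)/def2-SVP in the gas phase. The harmonic treatment of free energy yields a barrier that comes to 21.2 kcal/mol in free energy (harmonic, 1 atm) above the reactant at its lowest located minimum at ωB97M-V/def2-TZVP//B3LYP-D3(BJ)/def2-SVP in the gas phase. The other standard state comes with a barrier that comes to 21.2 kcal/mol in free energy (harmonic, 1 M) above the reactant at its lowest located minimum at ωB97M-V/def2-TZVP//B3LYP-D3(BJ)/def2-SVP in the gas phase. The treatment of low modes after Grimme places each vibration's entropy between that of a harmonic oscillator and that of a free rotor, closer to the rotor the softer the vibration, while zero-point energy and enthalpy stay harmonic. This treatment delivers a barrier that comes to 20.0 kcal/mol in free energy (low modes after Grimme, 1 atm) above the reactant at its lowest located minimum at ωB97M-V/def2-TZVP//B3LYP-D3(BJ)/def2-SVP in the gas phase. Its counterpart at the other standard state is a barrier that comes to 20.0 kcal/mol in free energy (low modes after Grimme, 1 M) above the reactant at its lowest located minimum at ωB97M-V/def2-TZVP//B3LYP-D3(BJ)/def2-SVP in the gas phase.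

The structures can also be carried through other methods: one set of structures, the saddle point and the minima on both sides as optimised at B3LYP-D3(BJ)/def2-SVP, gives a barrier in electronic energy above the reactant at its lowest located minimum in the gas phase of 16.8 kcal/mol at B3LYP-D3(BJ)/def2-SVP, 16.8 kcal/mol at PBE0-D3(BJ)/def2-SVP, 16.6 kcal/mol at PBE0-D3(BJ)/def2-TZVP and 19.1 kcal/mol at ωB97M-V/def2-TZVP. Set against B3LYP-D3(BJ)/def2-SVP, PBE0-D3(BJ)/def2-SVP//B3LYP-D3(BJ)/def2-SVP moves the barrier, counted from the reactant at its lowest located minimum, by 0.0 kcal/mol: the two values count as about the same; both barriers are in electronic energy in the gas phase. Set against B3LYP-D3(BJ)/def2-SVP, PBE0-D3(BJ)/def2-TZVP//B3LYP-D3(BJ)/def2-SVP moves the barrier, counted from the reactant at its lowest located minimum, by 0.2 kcal/mol: the two values count as about the same; both barriers are in electronic energy in the gas phase.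

The path shows a -13.9 kcal/mol reaction energy in electronic energy between the minima at the two ends of the path at B3LYP-D3(BJ)/def2-SVP in the gas phase. The step has a -12.3 kcal/mol reaction energy in electronic energy between the minima at the two ends of the path at ωB97M-V/def2-TZVP//B3LYP-D3(BJ)/def2-SVP in the gas phase. The two species show a -11.5 kcal/mol reaction energy in electronic energy between the reactant and the product, each at its lowest located minimum at ωB97M-V/def2-TZVP//B3LYP-D3(BJ)/def2-SVP in the gas phase. The blind forecast of -18.0 kcal/mol for the reaction energy in electronic energy between the reactant and the product, each at its lowest located minimum at ωB97M-V/def2-TZVP//B3LYP-D3(BJ)/def2-SVP in the gas phase came out 6.5 kcal/mol too low.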